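The reactant `[CH2:9]=[C:1](C#N)C[CH2:7][CH:6](C)[CH3:5]` carries a cyano group on C1, the inner carbon of a terminal double bond whose methylene end is C9. Two methylene groups lead away from C1; the outer of them is C7, and C7 is joined to C6, a carbon that bears two methyl groups, one of which is C5 with the hydrogen H5. With labels the step is written `C[CH:6]([CH3:5])[CH2:7]C[C:1](C#N)=[CH2:9]>>C[CH:6]=[CH2:5].N#C[C:1]1([CH3:9])C[CH2:7]1`. Two bonds break and two form. C5-H5 breaks and C9-H5 forms, so H5 moves from the methyl carbon to the methylene end of the alkene. C6-C7 breaks and C7-C1 forms, so the chain is cut and a three-membered ring closes at the carbon that holds the cyano group. C6-C5 rises to a double bond and C1-C9 drops to a single bond. The products are `[CH2:5]=[CH:6]C` and `[CH3:9][C:1]1(C#N)C[CH2:7]1`. The reacting atoms C1, C9, H5, C5, C6 and C7 form a ring of six atoms at the transition state.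

From the structures alone, the forecaster reasoned that the step must pay for a small ring while giving up a carbon-carbon single bond. The cyano group and the branch at C6 were expected to help only slightly, so the barrier was expected to exceed that of ordinary fragmentations of this kind. The forecaster judged the products to be costly in energy, and it reasoned that the transition state should therefore come late. The forecaster argued that the hydrogen shift and the loosening of C6-C7 would open the path, since C6 was mistakenly thought to take on allylic character; it in fact becomes a vinylic carbon of propene. Ring closure at C7-C1 was expected to come only afterward, so that the path would run in two stages through a single transition state.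

Two conventions are needed to follow the path. For the electronic structure, charges are IAO charges and bond orders are Wiberg bond orders in the IAO basis. For the energy scale, energies are given in electronic energy at B3LYP-D3(BJ)/def2-SVP in the gas phase, unless something else is named, and a barrier is counted from the minimum at the reactant end of the path.

The place to look at in the molecule is the six-membered array at the top of the profile, where H5 sits between its two carbons and C7 between C6 and C1. In the calculation, 47% into the stretch of the path in which the bonds change, the electronic energy at B3LYP-D3(BJ)/def2-SVP in the gas phase stands at 86.4 kcal/mol above the minimum at the reactant end of the path; C9-H5 is 1.28 Å long (bond order 0.55), C7-C1 is 2.13 Å long (0.37), C5-H5 is 1.47 Å long (0.37), C6-C7 is 2.27 Å long (0.45). This point is the saddle point itself, and the climb to it comes out as a barrier of 86.4 kcal/mol in electronic energy above the minimum at the reactant end of the path at B3LYP-D3(BJ)/def2-SVP in the gas phase. A single-point energy on the same geometry gives a barrier of 95.2 kcal/mol in electronic energy above the minimum at the reactant end of the path at ωB97M-V/def2-TZVP//B3LYP-D3(BJ)/def2-SVP in the gas phase. As to the height, the blind forecast of 60.0 kcal/mol for the barrier in electronic energy above the minimum at the reactant end of the path at B3LYP-D3(BJ)/def2-SVP in the gas phase lies 26.4 kcal/mol under the calculated value. On the question of where the saddle point lies, the blind forecast that the transition state would be late does not hold: judged by how far the bond changes have come, the transition state is central.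

How do the two halves of the event, the hydrogen transfer and the exchange of carbon-carbon bonds at C7, stand to each other? For the hydrogen, C5-H5 and C9-H5 are about equally far along at the transition state. Set against the ring closure, at the transition state, C9-H5 is further along than C7-C1. The blind forecast that C6-C7 would change before C7-C1 along the path has the numbers leaning its way: they put C6-C7 ahead, though not by enough on every measure for a firm call. Regarding the shape of the path, the forecast that the path would run in two stages does not hold: along the path the bonds change in one stage.

What remains to inspect is the product end, where propene has separated from C7 and the length of the new ring bond is the quantity to watch. Near the end of the stretch, 97% into the stretch of the path in which the bonds change, the electronic energy at B3LYP-D3(BJ)/def2-SVP in the gas phase stands at 53.2 kcal/mol above the minimum at the reactant end of the path; C9-H5 is 1.10 Å long (bond order 0.91), C7-C1 is 1.74 Å long (0.82), C5-H5 is 1.97 Å long (0.04), C6-C7 is 2.55 Å long (0.04).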